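`CC(=O)[C:2]#[N+:9][O-:3].CCOC(=O)[C:7]#[CH:1]`

The ring of atoms in which the bonds change counts five at the saddle point, C2, N9, O3, C1 and C7 in turn, and they stand labelled in the reaction as drawn: `CC(=O)[C:2]#[N+:9][O-:3].CCOC(=O)[C:7]#[CH:1]>>CCOC(=O)[c:7]1[c:2](C(C)=O)[n:9][o:3][cH:1]1`.

As drawn, from left to right, this step is a 1,3-dipolar cycloaddition of a nitrile oxide to an alkyne.

What is the nitrile oxide here? It is `CC(=O)[C:2]#[N+:9][O-:3]`. C2 is joined to N9 by a triple bond, and N9 is joined to O3. N9 carries the formal positive charge and O3 the formal negative charge. O3 is bonded to N9 alone. C2 bears an acetyl group, attached through its carbonyl carbon.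

And the alkyne? It is `CCOC(=O)[C:7]#[CH:1]`. C7 and C1 share the triple bond. C7 bears the ethyl ester group, attached through its carbonyl carbon, and C1 bears one hydrogen.

Which atoms of the two molecules join? The carbon end and the oxygen end of the nitrile oxide each meet one carbon of the alkyne. C2-C7 forms, a new carbon-carbon bond between the carbon with the acetyl group and the carbon with the ester group. O3-C1 forms, a new carbon-oxygen bond to the carbon with the hydrogen. Two bonds form in this step.

What becomes of the bonds already present? The triple bond C2-N9 drops to a double bond. The triple bond C7-C1 drops to a double bond. N9-O3 is drawn as a single bond on both sides of the arrow. The acetyl group and the ester group are drawn unchanged.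

What is new in the product? The product is `CCOC(=O)[c:7]1[cH:1][o:3][n:9][c:2]1C(C)=O`, an isoxazole. New in it is the ring, closed through C2-C7 and O3-C1, with the acetyl group and the ester group on neighbouring ring carbons and the hydrogen on the ring carbon attached to oxygen. It carries no formal charges.

In this class two molecules meet at the saddle point; level, geometries and harmonic frequencies: B3LYP-D3(BJ)/def2-SVP; ideal gases, 298.15 K, 1 atm each; barriers count from the separated molecules. The Gibbs free energy of activation is the electronic barrier plus the changes in zero-point energy and thermal enthalpy, plus the entropy term, which is minus the temperature times the change in entropy. A correction of +13.1 kcal/mol leads from 5.8 kcal/mol in electronic energy to 18.9 kcal/mol in free energy. Two molecules become one unit at the saddle point, so free motion turns into vibration: the entropy term alone comes to +13.0 kcal/mol. 118 reactions counted for the class: a median correction of +13.4 kcal/mol, four in five between +11.8 kcal/mol and +15.2 kcal/mol; here it lies inside that range. A margin of 1.8 kcal/mol around the electronic barrier plus 13.4 kcal/mol took in at least four in five of these reactions: keep it for a further reaction. For this reaction the sum is 19.2 kcal/mol, the computed barrier 18.9 kcal/mol: a gap of 0.3 kcal/mol, inside the margin.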